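Let us start with what the forecaster could see. It had the two structures, the bonds that change, the level, the medium and the question put to it. It had no number of the calculation. You get the same view now: `C[C:7](C)=[N:9][NH:1][CH:2](N)[CH3:6]>>C[C:7](C)(/[N:9]=[NH+:1]\[CH-:2]N)[CH3:6]`.

Walk along the left side. C7 carries two methyl groups and a double bond to N9. N9 is bonded to N1, which bears a hydrogen. N1 is bonded to C2, and C2 carries an amino group, a hydrogen and the methyl carbon C6. Now the right side. C2-C6 breaks and C6-C7 forms, so C7 ends up with three methyl groups. C7-N9 drops to a single bond and N1-N9 rises to a double bond. As drawn, N1 carries a positive charge and C2 a negative one. At the transition state the reacting atoms form a ring of five atoms.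

What would a chemist make of this with nothing but the drawing? The forecaster reasoned that the shift had no good orbital pathway. It thought that a methyl group could bridge two carbons across two nitrogens only at a large geometric cost. The forecaster mistakenly judged that an alkyl group arriving with its electron pair at an imine carbon was unfavourable in itself, though that is the normal polarity of addition to an imine. It concluded that the electronic barrier would stand above those of typical sigmatropic shifts.

Where would the saddle point lie? The forecaster pictured the product as a charge-separated species lying above the neutral reactant. It reasoned that this would push the transition state toward the product side. It concluded that the transition state would be late. And the lengths? The forecaster expected C2-C6 to be stretched considerably. It expected C6-C7 to be somewhat longer still at that point.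

Now to the calculation, and to the shape of the path. The path has a single stage, and the saddle point carries a single imaginary frequency of 560i cm-1. What moves in that mode? C6-C7 makes up 59% of the stretching of the two forming and breaking bonds in the imaginary mode, and C2-C6 makes up 41% of the stretching of the two forming and breaking bonds in the imaginary mode.

Take the bond that breaks. In the optimised reactant you find C2-C6 at 1.53 Å at the reactant end of the path. Then comes C2-C6 at 2.30 Å at the transition state. The forecast of 2.10 Å for C2-C6 was 0.20 Å too short.

The new bond gets the same treatment. The optimised saddle point shows C6-C7 at 2.16 Å; the forecast of 2.20 Å for C6-C7 was 0.04 Å too long, which counts as a hit. The forecast that C6-C7 would be longer than C2-C6 at the saddle point does not hold. The path closes with C6-C7 at 1.54 Å at the product end of the path.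

Now for the electrons: bond orders are Wiberg bond orders in the IAO basis and charges are IAO charges, at B3LYP-D3(BJ)/def2-SVP. Read the charges atom by atom. For the migrating carbon you have C6 with a charge of -0.40 e at the reactant end of the path and C6 with a charge of -0.52 e at the transition state. The carbon it leaves shows C2 with a charge of 0.12 e at the reactant end of the path and C2 with a charge of 0.04 e at the transition state. The carbon that receives it shows C7 with a charge of 0.16 e at the reactant end of the path and C7 with a charge of 0.14 e at the transition state.

How far have the bonds come? Around the migrating carbon you read a C6-C7 bond order of 0.46 and a C2-C6 bond order of 0.37. Along the chain between C2 and C7 stand a C2-N1 bond order of 1.26, a C7-N9 bond order of 1.42 and an N1-N9 bond order of 1.19. Measured against the whole change, C6-C7 has covered 47% of the way to its product bond order, and C2-C6 has covered 64% of the way to its product bond order. The two forming and breaking bonds have made 56% of their change in bond order on average, and the calculation adds a synchronicity of 0.84 at the transition state. The blind forecast that the transition state would be late does not hold: this is a central transition state.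

That leaves the energy, and you need its convention now: unless something else is named, an energy here is an electronic energy at ωB97M-V/def2-TZVP on geometries from B3LYP-D3(BJ)/def2-SVP in the gas phase, and a barrier is counted from the minimum at the reactant end of the path. Over the whole step the calculation finds a reaction energy in electronic energy between the minima at the two ends of the path at ωB97M-V/def2-TZVP//B3LYP-D3(BJ)/def2-SVP in the gas phase that comes to 28.9 kcal/mol. How high is the saddle point? Keeping the structures of the saddle point and of the minima on both sides as B3LYP-D3(BJ)/def2-SVP gave them, the barrier in electronic energy above the minimum at the reactant end of the path in the gas phase is 65.8 kcal/mol at B3LYP-D3(BJ)/def2-SVP, 71.7 kcal/mol at M06-2X/def2-TZVP and 72.3 kcal/mol at ωB97M-V/def2-TZVP. The blind forecast of 65.0 kcal/mol for the barrier in electronic energy above the minimum at the reactant end of the path at ωB97M-V/def2-TZVP//B3LYP-D3(BJ)/def2-SVP in the gas phase was 7.3 kcal/mol too low.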